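Student: What does this chlorine-bearing carbene become, and how should I read its numbers?

Tutor: Take the groups on the reacting atoms in `C[Si](C)(C)C[CH2:2][C:1]Cl>>C[Si](C)(C)C/[CH:2]=[CH:1]/Cl`. Chlorine sits on C1, while C2, right next to it, carries two hydrogens, H2 among them, and a methylene group joined to a silicon with three methyl groups. As drawn, from left to right, this step is a 1,2-shift of hydrogen in a singlet carbene. The left-hand molecule is a chlorocarbene: C1 has two bonds, one to chlorine and one to C2. The right-hand molecule is an alkenyl chloride, drawn with chlorine and the silicon-bearing methylene group trans across its double bond. On the product side H2-C1 forms and H2-C2 breaks, as H2 passes from C2 to C1. C2-C1 rises to a double bond. C2 ends up with one hydrogen of its own. All energies are electronic energies in the gas phase; the geometries come from B3LYP-D3(BJ)/def2-SVP and stay the same at both levels; by reaction energy is meant the difference between the reactant and the product, each at its lowest located minimum. From B3LYP-D3(BJ)/def2-SVP to B3LYP-D3(BJ)/def2-TZVP this step's reaction energy goes from -62.2 kcal/mol to -61.4 kcal/mol; that is a shift of +0.8 kcal/mol. For this class (117 counted steps), the shift has a median of +1.5 kcal/mol, eight of ten from +0.7 kcal/mol to +2.2 kcal/mol; among those counted, this step lies inside that span. With a further step of this class in hand, the estimate of the reaction energy at B3LYP-D3(BJ)/def2-TZVP is the value at B3LYP-D3(BJ)/def2-SVP plus 1.5 kcal/mol, allowing 0.8 kcal/mol, that span's farthest reach from its median; it is the shift's spread that the margin measures: how near either level comes to the true value is another matter. Applied to this step, the rule turns -62.2 kcal/mol into -60.7 kcal/mol (plus 1.5 kcal/mol), against -61.4 kcal/mol at B3LYP-D3(BJ)/def2-TZVP; the two values lie 0.7 kcal/mol apart, inside the margin.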